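Bonds to make and break, read off `C[SiH2:6][O:4]/[CH:5]=[CH:3]\[C:8](C)=[O:1]>>C[SiH2:6][O:1]/[C:8](C)=[CH:3]\[CH:5]=[O:4]`: O1-Si6 forms and O4-Si6 breaks. As drawn, from left to right, this step is a 1,5-shift of a silyl group between the two oxygens of a silyl enol ether of a 1,3-dicarbonyl compound.

The reactant, `C[SiH2:6][O:4]/[CH:5]=[CH:3]\[C:8](C)=[O:1]`, is one open chain. Start at the silicon: Si6 carries a methyl group, two hydrogens and O4, and those are its four neighbours. O4 is the silyl ether oxygen, singly bonded to C5. C5 is a vinyl carbon with one hydrogen, double-bonded to C3, which also has one hydrogen. C3 is singly bonded to C8, and C8 is a ketone carbon: it bears a methyl group and the carbonyl oxygen O1. As drawn, O4 and C8 stand cis across the C3-C5 double bond. Reading along the backbone from one oxygen to the other gives O4, C5, C3, C8, O1, five atoms, with Si6 on the O4 end and nothing beyond O1 at the other end.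

Beyond the two bonds at Si6, four bonds change order. C8-C3 rises to a double bond. C5-O4 rises to a double bond. O1-C8 drops to a single bond. C3-C5 drops to a single bond. The methyl group and the two hydrogens on Si6 remain on silicon, and the methyl group on C8 remains on C8.

The product, `C[SiH2:6][O:1]/[C:8](C)=[CH:3]\[CH:5]=[O:4]`, is new in three places: Si6 is bonded to O1, C8 is a vinyl carbon bearing O1 and its methyl group, and C5 is an aldehyde carbon with O4 as its carbonyl oxygen. As drawn, O1 and C5 stand cis across the new C8-C3 double bond.

Electronic energies in the gas phase, barriers from the reactant at its lowest located minimum; both levels on geometries from B3LYP-D3(BJ)/def2-SVP. At B3LYP/def2-SVP this step's barrier is 6.3 kcal/mol, at B3LYP-D3(BJ)/def2-SVP 6.0 kcal/mol: a move by -0.3 kcal/mol. That move has a median of -0.3 kcal/mol in its class (49 steps computed alike) and runs from -0.8 kcal/mol to +0.5 kcal/mol in eight of ten: this step lies inside that span. Between B3LYP/def2-SVP and B3LYP-D3(BJ)/def2-SVP the class's median move is small, -0.3 kcal/mol: on a next step of this class computed alike it is the allowance that counts: 0.8 kcal/mol around the barrier at B3LYP/def2-SVP with the median added, as in eight of ten or more of these steps. For this step the sum is 6.0 kcal/mol and the barrier at B3LYP-D3(BJ)/def2-SVP 6.0 kcal/mol: 0.0 kcal/mol apart, within the allowance.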